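Methyl and ethyl sit on one end of the diazo group, and methyl and hydroxymethyl sit on the two alkyne carbons: `CC[C:3](C)=[N+:9]=[N-:8].C[C:5]#[C:4]CO>>CC[C@:3]1(C)[N:9]=[N:8][C:5](C)=[C:4]1CO`. As drawn, from left to right, this step is a 1,3-dipolar cycloaddition of a diazo compound to an alkyne. In the diazo compound, C3 carries the methyl and the ethyl group and has a double bond to N9, the middle atom of a chain of three. N9 bears the formal positive charge, and N8, at the open end, bears the formal negative one. The alkyne is a four-carbon chain with an alcohol at one end: C5 carries the methyl group, C4 carries the hydroxymethyl group, and C4-C5 is a triple bond. The product is one molecule with a ring of five atoms, in the order C3, N9, N8, C5, C4. Two bonds are new on the product side: C3-C4 forms between the substituted carbon of the diazo compound and the alkyne carbon bearing the hydroxymethyl group, and N8-C5 forms between the terminal nitrogen and the alkyne carbon bearing the methyl group. No drawn bond is gone. C3-N9 drops to a single bond, and C4-C5 drops to a double bond inside the ring. Both formal charges are gone. C3 now holds four different groups, the ethyl group, the methyl group, N9 and C4, and the product is drawn with one configuration at that carbon. The comparison is of electronic energies in the gas phase; one set of geometries, optimised at B3LYP-D3(BJ)/def2-SVP, serves both levels; each reaction energy is taken between the separate, relaxed molecules of the two sides. The reaction energy of this step is -58.2 kcal/mol at B3LYP-D3(BJ)/def2-SVP, -51.9 kcal/mol at B3LYP-D3(BJ)/def2-TZVP: the reaction energy shifts by +6.3 kcal/mol. For this class (479 counted steps), shifts run from +4.5 kcal/mol to +7.5 kcal/mol in eight cases of ten, with a median of +5.4 kcal/mol; among those counted, this step lies inside that span. Given a further step of the class, the reaction energy at B3LYP-D3(BJ)/def2-TZVP is estimated as the one at B3LYP-D3(BJ)/def2-SVP plus 5.4 kcal/mol, allowing 2.1 kcal/mol (how far the span above reaches from its median); that margin is on the change of level alone. Worked on this step, -58.2 kcal/mol plus 5.4 kcal/mol makes -52.8 kcal/mol; the calculation at B3LYP-D3(BJ)/def2-TZVP has -51.9 kcal/mol; the difference, 0.9 kcal/mol, is inside the margin. This step's reaction energy is better taken from ωB97M-V/def2-TZVP, which on the same geometries gives -61.2 kcal/mol.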